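The bonds to be made in `C/[N:4]=[N+:7](\C)[N-:9]C(=O)C(F)(F)F.C1C[CH:1]=[CH:2]O1>>C[N:4]1[N:7](C)[N:9](C(=O)C(F)(F)F)[C@H:1]2CCO[C@@H:2]12` are N4-C2 and N9-C1. As drawn, from left to right, this step is a 1,3-dipolar cycloaddition of an azimine to an alkene. Two bonds form and none breaks. N4-N7 drops to a single bond, and C2-C1 drops to a single bond. The azimine is an open chain of three nitrogen atoms, read in the sequence N4, N7, N9. N4 carries a methyl group and is joined to N7 by a double bond. N7, the middle atom, carries a second methyl group and the formal positive charge. N9 carries the formal negative charge and a trifluoroacetyl group, bound through its carbonyl carbon, and that carbonyl carbon in turn bears a trifluoromethyl group. The two outer atoms of the chain, N4 and N9, are the ones that take up new bonds, and they differ in what they carry: a methyl group on N4, an acyl group on N9. The alkene is a five-membered ring of four carbon atoms and one oxygen atom. Its double bond joins C1 and C2, and each of these two carbons carries one hydrogen. C2 is bonded directly to the ring oxygen. C1 is bonded to a ring methylene group, and a second methylene group links that one to the oxygen. The two ends of the alkene therefore differ as well: oxygen on C2, carbon on C1. The labels give the pairing of the ends: N4, the end with the methyl group, goes to C2, the carbon next to oxygen; N9, the end with the acyl group, goes to C1, the carbon next to the methylene group. The product has two five-membered rings that share one carbon-carbon bond. One ring holds three nitrogen atoms and two carbon atoms, and the other is the oxygen ring of the alkene. The shared bond is C2-C1. N4 and N7 still carry their methyl groups, N9 still carries its trifluoroacetyl group, and the formal charges of the azimine are gone from the drawing. C1 and C2 are stereocentres in the product, each with one hydrogen, and the drawn product gives both a defined configuration. How far a bond has come means the share that it has made of its change in Wiberg bond order between the path's two ends; energies are electronic, at B3LYP-D3(BJ)/def2-SVP, in the gas phase, counted from the complex of the two partners. The step has a barrier of 15.7 kcal/mol and a reaction energy of -29.6 kcal/mol. The saddle point in numbers: N4-C2 2.06 Å (bond order 0.39) and N9-C1 2.21 Å (bond order 0.31). The 45 steps of its class, computed alike, have a median of 39% for how far the two forming bonds have come at the saddle point, and eight of ten lie between 35% and 41%; here it is 36% on the mean: this step lies at the lower edge of that span, within a point of its end. Up to a reaction energy of -26.9 kcal/mol, their median, these steps make up the more downhill half, with saddle points at a median of 38%; the other half at 40%: in this class the bonds have come less far at the saddle points of the more downhill steps; this step is of the more downhill half. Over 87 classes computed alike the classes' saddle points lie at a median of 27% in the most downhill third of the classes, by their median reaction energies (-107.9 kcal/mol to -31.5 kcal/mol), of 39% in the middle third and of 51% in the third at the uphill end (-9.5 kcal/mol to +39.7 kcal/mol); this step's class, at -26.9 kcal/mol, stands in the middle third; for related steps textbooks know this direction, the more downhill the earlier the saddle point, as the Hammond postulate. Within 4 points of the median of this step's class: there lie eight of ten or more of its steps, and so much a next step of the class has to allow for; less far the more downhill that next step is.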